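Look with me at what sits on the reacting atoms as drawn, because the structures tell you a good deal here. The whole step is `C/[CH:6]=[S+:5]/[O-:2].CO[CH:3]=[CH2:1]>>CO[C@@H:3]1[O:2][S:5][C@@H:6](C)[CH2:1]1`. Take the left-hand partner, `C/[CH:6]=[S+:5]/[O-:2]`. C6 bears a methyl group and a hydrogen and has a double bond to S5. S5 carries a formal positive charge, and O2, bonded to S5, carries a formal negative charge. Now the other partner, `CO[CH:3]=[CH2:1]`. C3 bears a methoxy group and a hydrogen, C1 is a methylene end, and a double bond joins the two. The step drawn here, read from left to right, is a 1,3-dipolar cycloaddition of a sulfine (a thiocarbonyl oxide) to an alkene.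

Which bonds change? Two bonds form. C6-C1 joins the carbon of the sulfine to the methylene end, and O2-C3 joins the oxygen of the sulfine to the carbon with the methoxy group. C1-C3 drops to a single bond, and C6-S5 drops to a single bond. S5-O2 is drawn as a single bond on both sides of the arrow. And the transition state? It is exo, and at that saddle point the reacting atoms C1, C3, O2, S5 and C6 form a ring of five atoms.

What do you have at the end? The product is `CO[C@@H:3]1[O:2][S:5][C@@H:6](C)[CH2:1]1`, a saturated ring of five atoms with no formal charges. C3 now bears O2 along with its methoxy group, C6 bears C1 and S5 along with its methyl group, and both are stereocentres as drawn.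

Gas phase, electronic energies, barriers from the separated molecules; the geometries come from B3LYP-D3(BJ)/def2-SVP. Between B3LYP/def2-SVP and B3LYP-D3(BJ)/def2-SVP this step's barrier moves by -6.7 kcal/mol: from 11.5 kcal/mol to 4.8 kcal/mol. For that change the class's median is -10.3 kcal/mol over 423 steps computed alike; eight of ten lie between -12.4 kcal/mol and -8.1 kcal/mol; this step lies over the upper end of that span. What to allow for on a next step of this class computed alike: 2.2 kcal/mol around the barrier at B3LYP/def2-SVP with the class's median added, as in eight of ten or more of these steps. Tried on this step: 1.2 kcal/mol expected, 4.8 kcal/mol found at B3LYP-D3(BJ)/def2-SVP: off by 3.6 kcal/mol, outside the allowance. A basis as small as def2-SVP describes oxidised sulfur poorly. This step's barrier is better taken from ωB97M-V/def2-TZVP, which on the same geometries gives 15.1 kcal/mol.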